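`COC(OC)[C@H:6]([CH:1]=[CH2:3])[O:7][C:9](C(Cl)(Cl)Cl)=[NH:4]`

N4-C3 is the bond to be made and O7-C6 the bond to be broken in `COC(OC)[C@H:6]([CH:1]=[CH2:3])[O:7][C:9](C(Cl)(Cl)Cl)=[NH:4]>>COC(OC)/[CH:6]=[CH:1]/[CH2:3][NH:4][C:9](C(Cl)(Cl)Cl)=[O:7]`. As drawn, from left to right, this step is a [3,3]-sigmatropic rearrangement of an allylic imidate to an amide (the Overman type). In the reactant, C6 is a stereocentre carrying one hydrogen, O7, the alkene carbon C1 and a carbon that bears two methoxy groups. C1 carries one hydrogen and is joined by a double bond to the terminal methylene carbon C3. O7 links C6 to C9, the carbon of the imidate unit; C9 also carries a trichloromethyl group and a double bond to N4, and N4 bears one hydrogen. The atoms N4, C9, O7, C6, C1 and C3 form an open chain in the drawing, with N4 at one end and C3 at the other. At the saddle point the reacting atoms form a ring of six atoms, a chair. In the product, C9-O7 rises to a double bond, N4-C9 drops to a single bond, C1-C3 drops to a single bond and C6-C1 rises to a double bond. C9 is now the carbonyl carbon of an amide, and C3 is a methylene carbon bonded to the amide nitrogen N4. C6 is now an alkene carbon bearing one hydrogen and the carbon with the two methoxy groups, which is drawn trans to C3 across the new alkene. On geometries from B3LYP-D3(BJ)/def2-SVP throughout: electronic energies in the gas phase, with barriers from the reactant at its lowest located minimum. This step's barrier reads 31.1 kcal/mol at B3LYP-D3(BJ)/def2-SVP and 28.3 kcal/mol at B3LYP-D3(BJ)/def2-TZVP, a move by -2.8 kcal/mol. Among the 211 steps of its class computed alike the median move is -1.4 kcal/mol; between -2.4 kcal/mol and 0.0 kcal/mol lie eight of ten: this step lies under the lower end of that span. To estimate the barrier at B3LYP-D3(BJ)/def2-TZVP of a next step computed alike, take its barrier at B3LYP-D3(BJ)/def2-SVP, add the median of the class and keep 1.4 kcal/mol as allowance; eight of ten or more of the counted steps lay inside. This step's own barriers, 31.1 kcal/mol at B3LYP-D3(BJ)/def2-SVP and 28.3 kcal/mol at B3LYP-D3(BJ)/def2-TZVP, differ by 2.8 kcal/mol; the class's median added gives a sum of 29.7 kcal/mol, 1.4 kcal/mol away: within the allowance; the allowance is the longer of the span's two sides from the median, so a step beyond the end nearer the median can still lie within the allowance. This step belongs to the 211 steps counted. This step's barrier is better taken from ωB97M-V/def2-TZVP, which on the same geometries gives 35.5 kcal/mol.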